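In `N#Cc1ccc([N:4]=[N+:6]=[N-:9])cc1.FC(F)(F)OC[C:2]#[CH:5]>>N#Cc1ccc(-[n:4]2[n:6][n:9][cH:5][c:2]2COC(F)(F)F)cc1` two bonds have to be made, N4-C2 and N9-C5, and the drawing marks none as broken. The azide supplies the chain N4, N6, N9, with N4 attached to the cyanophenyl ring. As drawn, N6 bears a positive and N9 a negative formal charge, and the product shows neither charge. The alkyne supplies C2 and C5: C2 carries the methylene group with its trifluoromethyl ether, and C5 carries a hydrogen. Joining the ends of the two partners gives a five-membered ring of N4, N6, N9, C5 and C2, in which N4 stands next to C2 and N9 next to C5. The step drawn here, read from left to right, is a 1,3-dipolar cycloaddition of an azide to an alkyne.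

The saddle point between the two sides and the minima on both sides were optimised at B3LYP-D3(BJ)/def2-SVP. Every other level named below is a single point on those geometries. How high does the saddle point lie above the separated azide and alkyne? How far does that number differ from one level to another? And what energy belongs to the step as a whole? Here the level is B3LYP-D3(BJ)/def2-SVP in the gas phase, energies are told in electronic energy and a barrier is measured from the separated molecules, save where something else is named.

The shifts come first, each counted from that starting level. A first single point exchanges only the basis set, and going from B3LYP-D3(BJ)/def2-SVP to B3LYP-D3(BJ)/6-31G(d)//B3LYP-D3(BJ)/def2-SVP, in electronic energy in the gas phase, lowers the barrier, counted from the separated molecules, by 1.5 kcal/mol. A second single point exchanges both parts of the level's name, and going from B3LYP-D3(BJ)/def2-SVP to M06-2X/6-311+G(d,p)//B3LYP-D3(BJ)/def2-SVP, in electronic energy in the gas phase, raises the barrier, counted from the separated molecules, by 6.8 kcal/mol. A third single point again exchanges both parts, and going from B3LYP-D3(BJ)/def2-SVP to ωB97X-D/6-311+G(d,p)//B3LYP-D3(BJ)/def2-SVP, in electronic energy in the gas phase, raises the barrier, counted from the separated molecules, by 6.1 kcal/mol.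

With the shifts set out, the barriers themselves can be given, beginning with the starting level and then taking the others in the same sequence. Keeping the structures of the saddle point and of the minima on both sides as B3LYP-D3(BJ)/def2-SVP gave them, the barrier in electronic energy above the separated molecules in the gas phase is 11.3 kcal/mol at B3LYP-D3(BJ)/def2-SVP, 9.8 kcal/mol at B3LYP-D3(BJ)/6-31G(d), 18.1 kcal/mol at M06-2X/6-311+G(d,p) and 17.4 kcal/mol at ωB97X-D/6-311+G(d,p).

The last question concerns the whole step, and the sequence of levels stays as it was. The starting level assigns the step a -72.2 kcal/mol reaction energy at B3LYP-D3(BJ)/def2-SVP in the gas phase, in electronic energy, between the separate, relaxed molecules of the two sides. The first single point gives a -74.3 kcal/mol reaction energy at B3LYP-D3(BJ)/6-31G(d)//B3LYP-D3(BJ)/def2-SVP in the gas phase, in electronic energy, between the separate, relaxed molecules of the two sides. The second entry is a -71.1 kcal/mol reaction energy at M06-2X/6-311+G(d,p)//B3LYP-D3(BJ)/def2-SVP in the gas phase, in electronic energy, between the separate, relaxed molecules of the two sides. The sequence closes with a -73.3 kcal/mol reaction energy at ωB97X-D/6-311+G(d,p)//B3LYP-D3(BJ)/def2-SVP in the gas phase, in electronic energy, between the separate, relaxed molecules of the two sides.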